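The ring to watch exists at the saddle point of `c1csc([C:2]#[N+:5][O-:6])c1.CCOC(=O)[C:7]#[CH:4]>>CCOC(=O)[c:7]1[o:6][n:5][c:2](-c2cccs2)[cH:4]1`: five reacting atoms, C2, N5, O6, C7 and C4. As drawn, from left to right, this step is a 1,3-dipolar cycloaddition of a nitrile oxide to an alkyne.

I read the drawing. In `[O-:6][N+:5]#[C:2]c1cccs1`, C2 carries the thienyl group and is triply bonded to N5, and N5 carries O6. In `[CH:4]#[C:7]C(=O)OCC`, C7 carries the ester group, C4 carries a hydrogen, and C4-C7 is the triple bond. Two bonds must form: C2-C4 and O6-C7. The new ring stands in `CCOC(=O)c1cc(-c2cccs2)no1`.

Now the geometries. The saddle point and the minima on both sides were optimised at B3LYP-D3(BJ)/def2-SVP. Every other level here is a single point on those geometries. Two questions are open. How high is the barrier at each level? How far does each level shift it from the geometry's own level? I want the reaction energy beside each barrier too.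

The setting, unless another is named: electronic energy, B3LYP-D3(BJ)/def2-SVP, the gas phase, with a barrier measured from the separated molecules.

I start with the geometry's own level. The calculation gives a barrier of 8.1 kcal/mol at B3LYP-D3(BJ)/def2-SVP in the gas phase, in electronic energy, above the separated molecules. For the whole step it has a reaction energy of -83.8 kcal/mol at B3LYP-D3(BJ)/def2-SVP in the gas phase, in electronic energy, between the separate, relaxed molecules of the two sides.

Now I turn to the next level. Here I find a barrier of 14.1 kcal/mol at B3LYP/def2-SVP//B3LYP-D3(BJ)/def2-SVP in the gas phase, in electronic energy, above the separated molecules. Beside it stands a reaction energy of -78.1 kcal/mol at B3LYP/def2-SVP//B3LYP-D3(BJ)/def2-SVP in the gas phase, in electronic energy, between the separate, relaxed molecules of the two sides. At B3LYP-D3(BJ)/def2-SVP, in electronic energy, the D3(BJ) dispersion term lowers the barrier, counted from the separated molecules, by 6.0 kcal/mol.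

I change the functional and keep the basis set. I get a barrier of 8.2 kcal/mol at PBE0-D3(BJ)/def2-SVP//B3LYP-D3(BJ)/def2-SVP in the gas phase, in electronic energy, above the separated molecules. The step as a whole comes to a reaction energy of -91.9 kcal/mol at PBE0-D3(BJ)/def2-SVP//B3LYP-D3(BJ)/def2-SVP in the gas phase, in electronic energy, between the separate, relaxed molecules of the two sides. In electronic energy in the gas phase, the change from B3LYP-D3(BJ)/def2-SVP to PBE0-D3(BJ)/def2-SVP//B3LYP-D3(BJ)/def2-SVP moves the barrier, counted from the separated molecules, by 0.1 kcal/mol: the two values count as about the same.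

I keep that functional and change the basis set. Now I have a barrier of 9.7 kcal/mol at PBE0-D3(BJ)/def2-TZVP//B3LYP-D3(BJ)/def2-SVP in the gas phase, in electronic energy, above the separated molecules. With it goes a reaction energy of -88.2 kcal/mol at PBE0-D3(BJ)/def2-TZVP//B3LYP-D3(BJ)/def2-SVP in the gas phase, in electronic energy, between the separate, relaxed molecules of the two sides. In electronic energy in the gas phase, the change from B3LYP-D3(BJ)/def2-SVP to PBE0-D3(BJ)/def2-TZVP//B3LYP-D3(BJ)/def2-SVP raises the barrier, counted from the separated molecules, by 1.6 kcal/mol.

I keep that basis set and change the functional. The saddle point now stands at a barrier of 12.2 kcal/mol at ωB97M-V/def2-TZVP//B3LYP-D3(BJ)/def2-SVP in the gas phase, in electronic energy, above the separated molecules. The two sides are separated by a reaction energy of -88.2 kcal/mol at ωB97M-V/def2-TZVP//B3LYP-D3(BJ)/def2-SVP in the gas phase, in electronic energy, between the separate, relaxed molecules of the two sides. In electronic energy in the gas phase, the change from B3LYP-D3(BJ)/def2-SVP to ωB97M-V/def2-TZVP//B3LYP-D3(BJ)/def2-SVP raises the barrier, counted from the separated molecules, by 4.1 kcal/mol.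

One level remains, with a functional and a basis set of its own. The calculation there yields a barrier of 13.4 kcal/mol at ωB97X-D/6-311+G(d,p)//B3LYP-D3(BJ)/def2-SVP in the gas phase, in electronic energy, above the separated molecules. Alongside comes a reaction energy of -85.0 kcal/mol at ωB97X-D/6-311+G(d,p)//B3LYP-D3(BJ)/def2-SVP in the gas phase, in electronic energy, between the separate, relaxed molecules of the two sides. In electronic energy in the gas phase, the change from B3LYP-D3(BJ)/def2-SVP to ωB97X-D/6-311+G(d,p)//B3LYP-D3(BJ)/def2-SVP raises the barrier, counted from the separated molecules, by 5.3 kcal/mol.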